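`C[C:3](C)=[C:7](N)O[C:8](N)=[O:4]`

Both reactions share one skeleton. A dimethyl-substituted alkene carbon, C3, is double-bonded to C7, which carries an amino group and an oxygen that links it to the carbonyl carbon C8, whose carbonyl oxygen is O4. In both, the four reacting atoms close a four-membered ring: C7 bonds to C8 and C3 bonds to O4. The product is a bicycle in which that new ring shares an edge with a three-membered ring made of C7, C8 and the linking oxygen.

The one change sits on C8, an atom that takes on a new bond. In `C[C:3](C)=[C:7](N)O[C:8](N)=[O:4]` it bears an amino group, and the step reads `C[C:3](C)=[C:7](N)O[C:8](N)=[O:4]>>C[C:3]1(C)[O:4][C@:8]2(N)O[C@@:7]21N`. In `C[C:3](C)=[C:7](N)O[CH:8]=[O:4]` it bears hydrogen.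

What does the swap do to the height of the barrier? How do the two new bonds and the charges on the four atoms look at each saddle point? Where does each step end?

For everything below, energies are given in electronic energy at ωB97M-V/def2-TZVP//B3LYP-D3(BJ)/def2-SVP in the gas phase, unless something else is named, and a barrier is counted from the minimum at the reactant end of the path. The calculation gives the following for the swap: from the hydrogen member to the amino member the barrier in electronic energy above the minimum at the reactant end of the path at ωB97M-V/def2-TZVP//B3LYP-D3(BJ)/def2-SVP in the gas phase goes up by 1.2 kcal/mol, from 74.9 kcal/mol to 76.1 kcal/mol.

Now the transition states, where charges are IAO charges and bond orders are Wiberg bond orders in the IAO basis, at B3LYP-D3(BJ)/def2-SVP. The group stands on C8. The bond to ask about at the outset is the one C8 makes to C7, and the calculation finds that C8-C7 at the transition state of the amino member, 1.59 Å, is longer than C7-C8 at the transition state of the hydrogen member, 1.55 Å. For the other new bond, C3-O4 at the transition state of the amino member, 2.13 Å, is shorter than that bond at the transition state of the hydrogen member, 2.24 Å. Within each member, at the transition state of the amino member, C3-O4 is less advanced than C8-C7, and C7-C8 is further along than C3-O4 at the transition state of the hydrogen member. As to the place on the path, the transition state is central in both members.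

Next come the charges, starting at the substituted atom. The calculation has it that the charge on C8 at the transition state of the amino member, 0.55 e, is more positive than that at the transition state of the hydrogen member, 0.33 e. At its new bonding partner, the charge on C7 at the transition state of the amino member, 0.16 e, is more negative than that at the transition state of the hydrogen member, 0.19 e. For the carbonyl oxygen, the charge on O4 at the transition state of the hydrogen member, -0.59 e, and that at the transition state of the amino member, -0.61 e, are about the same.

At the end of the step, the calculation finds that the reaction energy in electronic energy between the minima at the two ends of the path at ωB97M-V/def2-TZVP//B3LYP-D3(BJ)/def2-SVP in the gas phase for the amino member, 42.8 kcal/mol, is higher than that for the hydrogen member, 34.0 kcal/mol.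

That leaves the dimethyl carbon, for which the charge on C3 at the transition state of the amino member, 0.25 e, is more negative than that at the transition state of the hydrogen member, 0.29 e. Which charge on C3 goes with the lower barrier in this pair?

In this pair the lower barrier in electronic energy above the minimum at the reactant end of the path at ωB97M-V/def2-TZVP//B3LYP-D3(BJ)/def2-SVP in the gas phase goes with the more positive charge on C3 at the transition state.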